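`C[C:1](=[O:4])[C:8](c1ncco1)=[C:10]=[O:7].[CH2:3]=[O:9]>>C[C:1]1=[C:8](c2ncco2)[C:10](=[O:7])[O:9][CH2:3][O:4]1`

`C[C:1](=[O:4])[C:8](C1OCCO1)=[C:10]=[O:7].[CH2:3]=[O:9]>>C[C:1]1=[C:8](C2OCCO2)[C:10](=[O:7])[O:9][CH2:3][O:4]1`

The two reactions shown share their class: either one, taken from left to right as drawn, is a [4+2] cycloaddition of an alpha-oxoketene with a carbonyl compound to a 1,3-dioxin-4-one.

One group is exchanged between the two reactions: the oxazol-2-yl member carries an oxazol-2-yl group on C8, and the 1,3-dioxolan-2-yl member carries a 1,3-dioxolan-2-yl group there. The left-hand side of each member holds two molecules. One is the alpha-oxoketene, in which C8 is bonded to the carbonyl carbon C1 and to the ketene carbon C10. The other is formaldehyde, with carbon C3 and oxygen O9. The right-hand side of each member holds one molecule, with a ring running through C1, C8, C10, O9, C3 and O4. Two bonds that the left-hand side lacks close this ring, in both members alike: O4-C3 forms, and C10-O9 forms. Three double bonds of the left-hand side are gone: O4-C1 drops to a single bond, C8-C10 drops to a single bond, and C3-O9 drops to a single bond. In their place, C1-C8 rises to a double bond. The changed group is attached directly to C8 on both sides, on an atom whose bonds change. On the right-hand side, C8 is a ring atom lying between C1 and C10.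

A reaction energy is, for both members, the difference between the separate, relaxed molecules of the two sides, left-hand side subtracted from right-hand side; two reaction energies within 1.0 kcal/mol of each other are too close to call; otherwise the more negative one is named as the lower; reactants and products keep their gas-phase structures, and the solvent model is applied to these in a single-point calculation; neither the kind of energy nor the level changes: each number is an electronic reaction energy at B3LYP-D3(BJ)/def2-SVP. Taken in the gas phase, the reaction energy is -36.9 kcal/mol in the oxazol-2-yl member's case and -37.0 kcal/mol in the 1,3-dioxolan-2-yl member's; neither is named as the lower, since 0.1 kcal/mol is too close to call. In a conductor-like polarizable continuum model of acetonitrile, -37.2 kcal/mol is computed as the reaction energy of the oxazol-2-yl member, -36.0 kcal/mol as that of the 1,3-dioxolan-2-yl member; the oxazol-2-yl member's reaction energy is the lower of the two, by 1.2 kcal/mol. The difference, the 1,3-dioxolan-2-yl member's reaction energy less the oxazol-2-yl member's, is what a formal exchange would cost or give: the 1,3-dioxolan-2-yl member's reaction forwards together with the oxazol-2-yl member's backwards. The oxazol-2-yl member's reaction energy shifts by -0.3 kcal/mol between the gas phase and the conductor-like model of acetonitrile; the 1,3-dioxolan-2-yl member's shifts by +1.0 kcal/mol; the difference reads -0.1 kcal/mol in the gas phase and +1.2 kcal/mol in the conductor-like model of acetonitrile and so changes by 1.3 kcal/mol. The count for this class covers 824 pairs built from 468 reactions: this change of medium shifts a reaction energy by 1.7 kcal/mol and the difference within a pair by 0.5 kcal/mol, median sizes; in eight pairs out of ten the difference changes by at most 1.1 kcal/mol; of 551 pairs with a lower member in the gas phase, that member is still the lower in the conductor-like model of acetonitrile in 502, the other one in 1, and the call is too close in 48; this pair was itself counted. In the case of one more pair from this class, the difference in the conductor-like model of acetonitrile can be put equal to the one in the gas phase, a rule that is off by 1.1 kcal/mol or less eight times out of ten; the lower member stays the lower in 502 of 551 pairs that can be ranked; for a single reaction energy the median shift is 1.7 kcal/mol, two times the difference's 0.5 kcal/mol or more; what is measured is the change of medium, not the error of the continuum model. For this pair the rule is off by 1.3 kcal/mol, a miss outside the 1.1 kcal/mol that covers eight pairs in ten; and a ranking is possible in the conductor-like model of acetonitrile (the oxazol-2-yl member lower) but not in the gas phase.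

How often such an estimate holds was counted on some computed cases of the class; for further cases it may hold less often.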